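Bonds to track in `[BH3-:4][NH3+:6].COC/[CH:5]=[N:1]/c1ccccc1>>[BH2:4][NH2:6].COC[CH2:5][NH:1]c1ccccc1`: H6-N1 and H4-C5 are new on the product side, H6-N6 and B4-H4 are gone. As drawn, from left to right, this step is a transfer of two hydrogens from an amine borane to an imine.

Left side, molecule by molecule. The amine borane is one boron-nitrogen unit, B4 joined to N6, with three hydrogens on each of the two atoms; as drawn, B4 carries a formal minus charge and N6 a formal plus charge. Of those six hydrogens, only H4 on boron and H6 on nitrogen react. The imine has its double bond between C5 and N1. N1 bears a phenyl ring. C5 bears one hydrogen and a methoxymethyl group, an ether arm with one methylene and a methyl on the far side of the oxygen.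

Right side, same order. The boron-nitrogen molecule is now an aminoborane, with two hydrogens left on B4 and two on N6, and the drawing shows no formal charge on either atom. The imine has become a secondary amine, an aniline whose nitrogen carries a methoxyethyl chain. C5-N1 drops to a single bond. C5 is now a methylene carbon, with the former H4 as its second hydrogen. The two incoming hydrogens sit on neighbouring atoms of that chain end, one on the carbon and one on the nitrogen.

The class is one in which two molecules become two others; the two reaction energies told here are taken between the separate, relaxed molecules of the two sides, as the product side's energy less the reactant side's; a single level serves throughout, B3LYP-D3(BJ)/def2-SVP in the gas phase, for geometries and harmonic frequencies too; 298.15 K, every species an ideal gas at 1 atm. In electronic energy the reaction energy is -33.8 kcal/mol, in free energy -31.9 kcal/mol: this step's correction comes to +1.9 kcal/mol. By itself the entropy term is +0.1 kcal/mol: no molecule is gained or lost, so little free motion is traded for vibration or back; beside the entropy term stands +1.8 kcal/mol of zero-point energy and thermal enthalpy. Over 2,071 computed steps of every class in which two molecules become two others (up to 23 non-hydrogen atoms), the median of the corrections is +1.9 kcal/mol and four in five fall between +0.1 kcal/mol and +3.7 kcal/mol; so a step of no known class is estimated by its electronic reaction energy plus 1.9 kcal/mol, with 1.8 kcal/mol as the margin. A step run backwards has the opposite correction, though, so that estimate holds only for steps like those counted. In this class by itself 127 steps are counted: a median correction of +1.8 kcal/mol, with four in five from +1.1 kcal/mol to +2.8 kcal/mol; this step's own correction lies inside that range. The finer rule puts the reaction energy in free energy of a further step of the class at its electronic reaction energy plus 1.8 kcal/mol, margin 1.0 kcal/mol, as far as that range reaches from the median; it is the correction's spread that the margin measures: how accurate the reaction energy is at this level is another matter. On this step the rule by the count of molecules gives -31.9 kcal/mol, which is the computed value to the tenth. The class's rule, worked likewise: -33.8 kcal/mol plus 1.8 kcal/mol gives -32.0 kcal/mol, 0.1 kcal/mol from the computed -31.9 kcal/mol, inside the class's margin of 1.0 kcal/mol; here the coarser rule comes nearer.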